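`COC[Si:4](C)(C)[CH2:8][C:6]#[N:9]`

Notes to self on this silicon shift. Start with the groups. Si4 carries two methyl groups and a methoxymethyl group, and its fourth bond goes to the methylene carbon C8. C8 is bonded in turn to C6, the carbon of the cyano group, and C6 is triple-bonded to the end nitrogen N9. So one methylene carbon stands between silicon and the nitrile carbon, and N9 carries no substituent on the left side.

The step as drawn: `COC[Si:4](C)(C)[CH2:8][C:6]#[N:9]>>COC[Si:4](C)(C)[N:9]=[C:6]=[CH2:8]`. As drawn, from left to right, this step is a 1,3 shift of silicon from carbon to nitrogen in alpha-silyl nitriles.

Reading the two sides against each other: Si4-N9 forms and Si4-C8 breaks. Both methyl groups and the methoxymethyl group stay on Si4 on either side. On the right, N9 carries the silicon, C6 stands between N9 and C8 with a double bond to each, and C8 is a bare methylene end. C8-C6 rises to a double bond. C6-N9 is drawn triple on the left and double on the right.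

Three things to pin down: where the transition state lies, how the two bonds on silicon share out their change, and how high the climb is. Conventions for the path first. Here the level is B3LYP-D3(BJ)/def2-SVP in the gas phase, energies are told in electronic energy and a barrier is measured from the minimum at the reactant end of the path, save where something else is named. The bond orders are of Wiberg's kind, in the IAO basis.

Where along the path does the transition state lie? The transition state is reached at 40% of the stretch of the path in which the bonds change. By bond order, how far have the two bonds on silicon come there? The two forming and breaking bonds have made 47% of their change in bond order at the transition state, on average: by that measure (under 40% early, over 60% late) it is central; where it lies on the way, in per cent of the stretch, is another measure.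

The bonds to look at there are Si4-N9 and Si4-C8. 40% into the stretch of the path in which the bonds change, the electronic energy at B3LYP-D3(BJ)/def2-SVP in the gas phase stands at 52.1 kcal/mol above the minimum at the reactant end of the path; Si4-N9 is 2.32 Å long (bond order 0.19), Si4-C8 is 2.42 Å long (0.24). The top of the climb comes out as a barrier that comes to 52.1 kcal/mol above the minimum at the reactant end of the path, in electronic energy at B3LYP-D3(BJ)/def2-SVP in the gas phase. Beside that figure goes a barrier that comes to 50.0 kcal/mol above the minimum at the reactant end of the path, in electronic energy at ωB97M-V/def2-TZVP//B3LYP-D3(BJ)/def2-SVP in the gas phase.

Which of the two bonds on silicon has come further at that saddle point? At the transition state, Si4-C8 is further along than Si4-N9. Do they change together or one after the other? Along the path Si4-N9 lags behind Si4-C8. On that, take Si4-C8: Si4-C8 has made half of its change by 30% of the stretch of the path in which the bonds change. Then Si4-N9: Si4-N9 has made half of its change by 54% of that stretch. The path runs in one stage.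

Now Si4-N9 and Si4-C8 once more, on the way down. 76% into the stretch of the path in which the bonds change, the electronic energy at B3LYP-D3(BJ)/def2-SVP in the gas phase stands at 26.6 kcal/mol above the minimum at the reactant end of the path; Si4-N9 is 1.85 Å long (bond order 0.64), Si4-C8 is 2.99 Å long (0.04). From the point at 76% of that stretch the energy has 19.2 kcal/mol yet to fall to the minimum at the product end of the path. The step comes with a 7.4 kcal/mol reaction energy between the minima at the two ends of the path, in electronic energy at B3LYP-D3(BJ)/def2-SVP in the gas phase.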